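What would you think on meeting `[H]/N=C(\OC)N(C)C(C)=O` and being told that it falls apart into three molecules? The forecaster thought at once of a six-membered cyclic arrangement, in which one hydrogen crosses over while the skeleton comes apart around it.

Let us fix the atoms, with labels: `[H]/N=[C:9](\[O:4][CH3:7])[N:2](C)[C:8](C)=O>>[O:4]=[CH2:7].C[N:2]=[C:9]=N.C[CH:8]=O`. H7 sits on the methoxy carbon C7. C7 is bonded to O4, O4 to C9, C9 to N2, and N2 to the acetyl carbon C8. Count them and you have the ring of six. The bond C8-H7 forms. The bonds C7-H7, C9-O4 and N2-C8 each break. What is left over? You get `[CH2:7]=[O:4]` from C7 and O4, `C[N:2]=[C:9]=N` from the core around N2 and C9, and `C[CH:8]=O` from C8 with its new hydrogen.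

Now follow the forecaster's reasoning. It reasoned that three sigma bonds are given up and a single one is won. The forecaster thought that the new pi bonds of the three products would not repay that loss. The products were therefore expected to lie above the reactant in electronic energy, and the saddle point was expected to be shifted toward the product side.

How high would the climb be? The forecaster judged the methoxy hydrogen to have no special activation. It reasoned that the hydrogen would have to arrive in a hydride-like way at a carbonyl carbon made less electrophilic by the neighbouring nitrogen lone pair. The forecaster thought that the lone pair on nitrogen would help to push the oxygen out, and it thought that the cumulene product would be reasonably stable. Nothing in the structure, in the forecaster's view, would bring the barrier down dramatically. For the geometry, the forecaster pictured the hydrogen as gone over toward C8, and it pictured the bond from N2 to C8 as substantially stretched.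

Now to the calculation, geometry before energy. The starting structure has C7-H7 measuring 1.10 Å at the reactant end of the path and N2-C8 measuring 1.40 Å. The calculation gives, for the saddle point, 1.32 Å for C8-H7 and 1.39 Å for C7-H7 and 2.16 Å for C9-O4 and 1.74 Å for N2-C8 at the transition state. Which side holds the hydrogen more tightly? C8-H7 at the transition state, 1.32 Å, is shorter than C7-H7, 1.39 Å.

How far has each bond changed? A word on the conventions: charges are IAO charges and bond orders are Wiberg bond orders in the IAO basis, at B3LYP-D3(BJ)/def2-SVP. On that scale, C9-O4 has covered 82% of the way to its product bond order at the transition state, while N2-C8 has covered 50% of the way to its product bond order. For the hydrogen, at the transition state, C7-H7 and C8-H7 are about equally far along. Over the whole set, the four forming and breaking bonds have made 61% of their change in bond order on average at the transition state. As for the course of events, the path runs in one stage, and along the path C9-O4 changes before C7-H7.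

Then the energies, and you need the convention once: unless something else is named, an energy here is an electronic energy at ωB97M-V/def2-TZVP on geometries from B3LYP-D3(BJ)/def2-SVP in the gas phase, and a barrier is counted from the minimum at the reactant end of the path. The calculation gives a reaction energy of 40.4 kcal/mol in electronic energy between the minima at the two ends of the path at ωB97M-V/def2-TZVP//B3LYP-D3(BJ)/def2-SVP in the gas phase. For the climb to the saddle point it gives an 84.2 kcal/mol barrier in electronic energy above the minimum at the reactant end of the path at ωB97M-V/def2-TZVP//B3LYP-D3(BJ)/def2-SVP in the gas phase.

Now go through the items one by one. On the position of the saddle point: the blind forecast that the transition state would be late holds: the saddle point is late. On the new bond to hydrogen: the blind forecast of 1.35 Å for C8-H7 at the transition state came out 0.03 Å too long, which counts as a hit. On the bond between nitrogen and the acetyl carbon: the forecast of 1.90 Å for N2-C8 came out 0.16 Å too long. On the height of the climb: the blind forecast of 62.0 kcal/mol for the barrier in electronic energy above the minimum at the reactant end of the path at ωB97M-V/def2-TZVP//B3LYP-D3(BJ)/def2-SVP in the gas phase came out 22.2 kcal/mol too low.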